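Notes for later: the first reaction is `C[C:5](C)=[C:2](C)[C@@:8](C)(N)[OH:4]>>C[C:5](C)([OH:4])/[C:2](C)=[C:8](/C)N`, and the second reaction is `CC(C)([C:11](C)=[O:13])[CH2:10][OH:12]>>CC(C)([CH:11](C)[OH:13])[CH:10]=[O:12]`.

Now the first reaction, atom by atom. What goes in is an amino alcohol with a carbon-carbon double bond in it. C8 carries a methyl group, an amino group and the hydroxyl group whose oxygen is O4, and its fourth bond goes to C2. C2 carries one methyl group and stands in a double bond to C5, and C5 carries two methyl groups. Read along the chain C8, C2, C5: the oxygen sits at one end of that stretch of three carbons, and the double bond reaches the other end. The change is a walk of the hydroxyl group from one end of the stretch to the other. C8-O4 breaks and C5-O4 forms in the same step. C2-C5 drops to a single bond and C8-C2 rises to a double bond. Nothing happens to the nitrogen: none of its bonds forms or breaks. No bond to hydrogen forms or breaks anywhere in this drawing either, and the hydroxyl hydrogen simply travels on O4. In the product C5 is a carbon with two methyl groups and the hydroxyl group, and C8 is a doubly bonded carbon with a methyl group and the amino group. The reactant's drawing marks C8 as a stereocentre, and in the product that stereocentre is gone. At the transition state the reacting atoms form a ring of four atoms. The level is ωB97M-V/def2-TZVP on geometries from B3LYP-D3(BJ)/def2-SVP in the gas phase throughout; each barrier is counted from the minimum at the reactant end of the path. Temperature 298.15 K; zero-point and thermal terms from a frequency calculation at B3LYP-D3(BJ)/def2-SVP. For the first reaction, in kcal/mol: 56.3 in electronic energy, 53.9 with zero-point energy, 54.1 as an enthalpy, 53.6 as a free energy (harmonic, 1 atm), 53.7 as a free energy (low modes after Grimme, 1 M).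

Now the second reaction, a ketone and an alcohol in one chain. A central carbon with two methyl groups stands between C11 and C10. C11 is the ketone carbon, with a methyl group and a double bond to O13. C10 is a methylene carbon: it bears H10 and another hydrogen, and it carries the hydroxyl group made of O12 and H12. The change moves two hydrogens across the chain in the same step, H10 from C10 to C11 and H12 from O12 to O13. C10-H10 and O12-H12 break; C11-H10 and O13-H12 form. C10-O12 rises to a double bond and C11-O13 drops to a single bond. The two oxygen-bearing carbons swap jobs: C10 ends as an aldehyde carbon, still with its other hydrogen, and C11 ends as an alcohol carbon with its methyl group, the former H10 and the hydroxyl group. The central carbon and its two methyl groups stay out of it, with none of their bonds touched. C11 now bears four different groups, though the drawing gives it no stereo mark. The reacting atoms form a ring of six atoms at the transition state. The second reaction's barrier in kcal/mol: electronic energy 56.4; with zero-point energy 51.6; enthalpy 51.0; free energy (harmonic, 1 atm) 52.5; free energy (low modes after Grimme, 1 M) 52.2. A move of the standard state from 1 atm to 1 M changes neither free-energy barrier: one species goes in and one saddle point comes out in each reaction. The low modes' treatment after Grimme moves the first reaction's barrier by +0.1 and the second's by -0.3 kcal/mol in the last step, apart from the standard state.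

Back to the drawings, to see what the two have in common. Every carbon stays bonded to the same carbons in both reactions. In each drawing one double bond disappears and a new one appears elsewhere. Each product ends with a hydroxyl group on a carbon that had none at the start.

The differences are just as easy to read off. The first reaction has a nitrogen and carbon-carbon double bonds at both ends of the arrow; the second has two oxygens, no nitrogen, and carbon-oxygen double bonds at both ends. What travels is a whole hydroxyl group in the first reaction and two separate hydrogens in the second. One bond forms and one breaks in the first reaction; two form and two break in the second. The ring at the transition state has four atoms in the first reaction and six in the second. The hydrogens of the first reaction sit on the methyl groups, the amino group and the hydroxyl group, and each stays on the atom that carries it at the start. Those of the second reaction sit on methyl groups, on the methylene carbon and on the hydroxyl oxygen, and the drawing changes at those last two sites.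

With the two drawings laid next to each other, one or more of the bonds that form or break in the second reaction end at a hydrogen atom, in the first reaction none does; both start from one molecule and end as one; the two are paired because their electronic barriers lie within 5.0 kcal/mol, their heavy atoms within three, they share no molecule and are not of one class. In electronic energy the two barriers lie within 1.0 kcal/mol of each other; in free energy (low modes after Grimme, 1 M) the first reaction's is the higher by 1.5 kcal/mol. Step by step, the first reaction's barrier less the second's changes by +2.4 with zero-point energy, by +0.8 on the way to enthalpy, by -2.0 on the way to free energy and by +0.4 kcal/mol in the last step: together +1.6 kcal/mol, from -0.1 kcal/mol in electronic energy to +1.5 kcal/mol in free energy (low modes after Grimme, 1 M); a plus raises the first reaction's barrier against the second's. The largest of the four parts is that of zero-point energy; that step leads in 74 of every 100 pairs of this kind (a hydrogen at the changing bonds in one reaction alone; both from one molecule to one) chosen as this one is, computed alike, in which one step leads at all; the parts of zero-point energy and of the step to free energy have opposite signs. Zero-point energy shifts the second reaction's barrier by -4.8 and the first reaction's by -2.4 kcal/mol; the lower of the two steps is the second reaction's. In the second reaction C10-H10 sits on the methylene carbon that carries O12, and it breaks there. Before anything changes the first reaction has fifteen bonds to hydrogen as drawn, the second twelve. The first reaction has fifteen modes above 2,500 cm-1 in the reactant and fifteen at the saddle point; the second has twelve and ten; in both the first count equals the number of bonds to hydrogen atoms; C10-H10 and O12-H12, the two bonds to hydrogen that break in the second reaction, stand beside two such modes that are missing at its saddle point; the first reaction has no bond to hydrogen that breaks and keeps every such mode. The modes above 2,500 cm-1 move the first reaction's barrier by +0.1 and the second's by -9.7 kcal/mol: the second reaction's part is the lower; all other modes together move the first's by -2.5 and the second's by +4.9 kcal/mol. The zero-point step is the lower where a hydrogen is among the atoms whose bonds form or break, as in 79 of 100 pairs of this kind; here every pair of the kind is counted, whichever step leads, and only the two zero-point steps are compared. The modes above 2,500 cm-1 are the stretches of the bonds to hydrogen; in the second reaction the two bonds to hydrogen that break have no such stretch at the saddle point, and these stretches' zero-point energy comes off the barrier; of the gap of 9.8 kcal/mol that the modes above 2,500 cm-1 put between the two zero-point steps, all other modes together close 7.4 kcal/mol again.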